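`O=C(C(F)(F)F)[C:7]1=[CH:5][CH2:4][CH2:1]1>>O=C(C(F)(F)F)[C:7]([CH:5]=[CH2:4])=[CH2:1]`

`CC(C)(C)OC(=O)[C:7]1=[CH:5][CH2:4][CH2:1]1>>CC(C)(C)OC(=O)[C:7]([CH:5]=[CH2:4])=[CH2:1]`

One class holds both reactions shown: taken from left to right as drawn, either one is an electrocyclic ring opening of a cyclobutene.

The change between the two sides is the loss of one ring bond: C4-C1 breaks, in the trifluoroacetyl member as in the tert-butoxycarbonyl member. The left-hand side of each reaction is a four-membered ring of C7, C5, C4 and C1, with a double bond between C7 and C5 and with methylene carbons at C4 and C1. The right-hand side of each is an open-chain diene, with C1 as a terminal methylene carbon on C7 and C4 as a terminal methylene carbon on C5. C4-C5 rises to a double bond, C7-C1 rises to a double bond, and C5-C7 drops to a single bond. The one group that is changed stands on C7 on both sides, and C7 is an atom whose bonds change. On the left-hand side, C7 is bonded to C1, one end of the bond that is lost, and to C5, and it has no bond to C4. In the trifluoroacetyl member, C7 carries a carbonyl carbon bonded to a trifluoromethyl group. In the tert-butoxycarbonyl member, C7 carries a carbonyl carbon bonded to the oxygen of a tert-butoxy group. The carbonyl carbon stands next to C7, and the trifluoromethyl or tert-butoxy part stands one atom further off.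

The same structures, those optimised in the gas phase, are used in both media; for both members the reaction energy is taken between the reactant and the product, each at its lowest located minimum, right-hand side less left-hand side; neither the kind of energy nor the level changes: each number is an electronic reaction energy at B3LYP-D3(BJ)/def2-SVP; lower means further towards the negative; at 1.0 kcal/mol or less apart, two reaction energies are too close to call. The trifluoroacetyl member has a reaction energy of -4.3 kcal/mol in the gas phase, the tert-butoxycarbonyl member one of -8.3 kcal/mol: a difference of 4.0 kcal/mol, and the tert-butoxycarbonyl member lies lower. In a conductor-like polarizable continuum model of toluene, -4.1 kcal/mol is computed as the reaction energy of the trifluoroacetyl member, -8.0 kcal/mol as that of the tert-butoxycarbonyl member; the two differ by 3.9 kcal/mol, with the tert-butoxycarbonyl member the lower. On paper, the tert-butoxycarbonyl member's reaction forwards and the trifluoroacetyl member's backwards add up to an exchange, whose energy is the tert-butoxycarbonyl member's reaction energy less the trifluoroacetyl member's. From the gas phase to the conductor-like model of toluene, +0.2 kcal/mol is the shift of the trifluoroacetyl member's reaction energy and +0.3 kcal/mol that of the tert-butoxycarbonyl member's; the difference was -4.0 kcal/mol and becomes -3.9 kcal/mol: a change of 0.1 kcal/mol. The count for this class covers 177 pairs built from 120 reactions: a pair's difference changes by a median of 0.2 kcal/mol, against 0.4 kcal/mol for a reaction energy alone, both as sizes; in eight pairs out of ten the change is 0.4 kcal/mol or less; a lower member is named in the gas phase in 114 pairs; in the conductor-like model of toluene that member stays lower in 108, gives way in none, and the call is too close in 6; that count includes this pair. For one more pair from the class, the difference in the gas phase is kept as the estimate in the conductor-like model of toluene, with 0.4 kcal/mol either way covering eight cases out of ten; the ranking is kept in 108 of 114 ranked pairs; one reaction energy alone shifts by 0.4 kcal/mol in the median, at least double the 0.2 kcal/mol of a difference; what is measured is the change of medium, not the error of the continuum model. This pair: a change of 0.1 kcal/mol in the difference, within the 0.4 kcal/mol that covers eight pairs in ten; in the gas phase as in the conductor-like model of toluene, the lower reaction energy belongs to the tert-butoxycarbonyl member.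

How often such an estimate holds was counted on some computed cases of the class; for further cases it may hold less often.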